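Question: for the fragmentation `C[C:1](C)([CH:2]=O)[C:3](=O)[CH3:9]>>C[C:1](C)=[C:3]=O.O=[CH:2][CH3:9]`, how high is the barrier, and how does that number differ between the levels applied to the same saddle point?

Answer. The bonds come from the labelled structures. In the reactant `C[C:1](C)([CH:2]=O)[C:3](=O)[CH3:9]`, the quaternary carbon C1 carries two methyl groups, the aldehyde carbon C2 and the ketone carbon C3, and C3 in turn holds the methyl carbon C9. The products are `C[C:1](C)=[C:3]=O` and `[CH3:9][CH:2]=O`. To reach them, C1-C2 breaks and C9-C3 breaks. C9-C2 forms, which hands the methyl group from the ketone carbon to the aldehyde carbon. C1-C3 rises to a double bond, and this makes the ketene unit of one product. The four atoms C1, C2, C9 and C3 are joined in a cycle by these four bonds, and at the saddle point the reacting atoms form a ring of four atoms.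

The saddle point and the minima on both sides of it were optimised at B3LYP-D3(BJ)/def2-SVP in the gas phase; the other levels are single points on those structures. Two things are open. What does the dispersion term do to the barrier? What does going to the other level do to it?

On conventions, energies are given in electronic energy at B3LYP-D3(BJ)/def2-SVP in the gas phase, unless something else is named, and a barrier is counted from the minimum at the reactant end of the path.

The shifts are taken before the barriers themselves. As for the dispersion term, at B3LYP-D3(BJ)/def2-SVP, in electronic energy, the D3(BJ) dispersion term moves the barrier, counted from the minimum at the reactant end of the path, by 0.2 kcal/mol, which counts as about the same. As for the change of level, going from B3LYP-D3(BJ)/def2-SVP to M06-2X/def2-TZVP//B3LYP-D3(BJ)/def2-SVP, in electronic energy in the gas phase, moves the barrier, counted from the minimum at the reactant end of the path, by 0.0 kcal/mol, which counts as about the same.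

Now the barriers. With the saddle point and the minima on both sides kept as optimised at B3LYP-D3(BJ)/def2-SVP, the barrier in electronic energy above the minimum at the reactant end of the path in the gas phase comes to 80.6 kcal/mol at B3LYP-D3(BJ)/def2-SVP, 80.3 kcal/mol at B3LYP/def2-SVP and 80.5 kcal/mol at M06-2X/def2-TZVP.

What remains is the energy balance between the two ends of the path. The geometry's own level yields a reaction energy of 21.6 kcal/mol in electronic energy between the minima at the two ends of the path at B3LYP-D3(BJ)/def2-SVP in the gas phase. Leaving out the dispersion term, the calculation finds a reaction energy of 19.7 kcal/mol in electronic energy between the minima at the two ends of the path at B3LYP/def2-SVP//B3LYP-D3(BJ)/def2-SVP in the gas phase. The third level returns a reaction energy of 21.8 kcal/mol in electronic energy between the minima at the two ends of the path at M06-2X/def2-TZVP//B3LYP-D3(BJ)/def2-SVP in the gas phase.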